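`COc1ccc([C:1]2=[CH:5][C:8](=O)[C@H:6]2C)cc1`

C8-C6 is the one bond that has to break in this step, and no new bond between separate atoms has to form. The reaction as drawn is `COc1ccc([C:1]2=[CH:5][C:8](=O)[C@H:6]2C)cc1>>COc1ccc(/[C:1]([CH:5]=[C:8]=O)=[CH:6]/C)cc1`. The reactant holds a four-membered ring of C1, C5, C8 and C6. C1 carries the methoxyphenyl group, C5 a hydrogen, C8 the carbonyl oxygen, and C6 a methyl group and a hydrogen. Once C8-C6 is gone, the ring is open and a chain runs from C6 through C1 and C5 to C8. The drawn product has its double bonds in new places: C1-C6 rises to a double bond, C8-C5 rises to a double bond, and C5-C1 drops to a single bond. As drawn, from left to right, this step is an electrocyclic ring opening of a cyclobutenone to a vinylketene.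

How high is the saddle point between the two ends, and how much does that height depend on the kind of energy quoted? Where does the path end? The setting, unless another is named: electronic energy, ωB97M-V/def2-TZVP//B3LYP-D3(BJ)/def2-SVP, the gas phase; a barrier is measured from the reactant at its lowest located minimum. In the calculation, the breaking of C8-C6 passes a saddle point with a 31.5 kcal/mol barrier in electronic energy above the reactant at its lowest located minimum at ωB97M-V/def2-TZVP//B3LYP-D3(BJ)/def2-SVP in the gas phase.

Vibrations enter next. With zero-point energy counted, the step has a 29.8 kcal/mol barrier in electronic energy with zero-point energy above the reactant at its lowest located minimum at ωB97M-V/def2-TZVP//B3LYP-D3(BJ)/def2-SVP in the gas phase. Seen from the level of the geometries alone, going from electronic energy to electronic energy with zero-point energy at B3LYP-D3(BJ)/def2-SVP in the gas phase lowers the barrier, counted from the reactant at its lowest located minimum, by 1.7 kcal/mol. Thermal terms come after that. Enthalpy places the step at a 29.8 kcal/mol barrier in enthalpy above the reactant at its lowest located minimum at ωB97M-V/def2-TZVP//B3LYP-D3(BJ)/def2-SVP in the gas phase. Free energy is the next kind, and taken harmonically it gives a 30.0 kcal/mol barrier in free energy (harmonic, 1 atm) above the reactant at its lowest located minimum at ωB97M-V/def2-TZVP//B3LYP-D3(BJ)/def2-SVP in the gas phase.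

The treatment of low modes after Grimme places each vibration's entropy between that of a harmonic oscillator and that of a free rotor, the softer the vibration the closer to the rotor, and it leaves zero-point energy and enthalpy harmonic. On that treatment the step has a 29.9 kcal/mol barrier in free energy (low modes after Grimme, 1 atm) above the reactant at its lowest located minimum at ωB97M-V/def2-TZVP//B3LYP-D3(BJ)/def2-SVP in the gas phase. At the level of the geometries, going from electronic energy to free energy (low modes after Grimme, 1 atm) at B3LYP-D3(BJ)/def2-SVP in the gas phase lowers the barrier, counted from the reactant at its lowest located minimum, by 1.6 kcal/mol.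

The standard state is the last item. Switched to the molar state, the harmonic free energy gives a 30.0 kcal/mol barrier in free energy (harmonic, 1 M) above the reactant at its lowest located minimum at ωB97M-V/def2-TZVP//B3LYP-D3(BJ)/def2-SVP in the gas phase. The treatment after Grimme then gives a 29.9 kcal/mol barrier in free energy (low modes after Grimme, 1 M) above the reactant at its lowest located minimum at ωB97M-V/def2-TZVP//B3LYP-D3(BJ)/def2-SVP in the gas phase.

The path ends at the open chain `C/C=C(\C=C=O)c1ccc(OC)cc1`. The step shows a reaction energy in electronic energy between the minima at the two ends of the path at B3LYP-D3(BJ)/def2-SVP in the gas phase that comes to 2.4 kcal/mol. The step has a reaction energy in electronic energy between the minima at the two ends of the path at ωB97M-V/def2-TZVP//B3LYP-D3(BJ)/def2-SVP in the gas phase that comes to 3.2 kcal/mol.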